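What actually changes in this step, atom by atom, between the borane adduct on the left and the molecule on the right?

Start with the drawing and with what it puts around the reacting atoms: `CCC[C:1](c1ccccc1)=[O+:6][BH3-:7]>>CCC[C@H:1](c1ccccc1)[O:6][BH2:7]`. As drawn, from left to right, this step is a hydride shift from boron to carbon in the Lewis adduct of a borane and a carbonyl compound.

The left side is one molecule. Its carbonyl carbon, C1, is double-bonded to O6 and also bears a phenyl ring and a propyl chain, and it has three neighbours in all. O6 is joined to the boron atom, B7, and as drawn O6 carries a formal positive charge and B7 a formal negative charge. B7 bears three hydrogens, which gives it four neighbours, and H7 is the hydrogen that changes partner.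

The right side is also one molecule, an alkoxyborane, and it is drawn with neutral atoms throughout. The former H7 now stands on C1: H7-C1 is the new bond, and B7-H7 is gone. B7 keeps two hydrogens and has three neighbours. C1-O6 drops to a single bond. C1 now has four neighbours, all different: the former H7, O6, the phenyl ring and the propyl chain. It is drawn as a stereocentre with one defined configuration, which the left side does not carry.

In this class one molecule becomes another; energies, geometries and harmonic frequencies alike come from B3LYP-D3(BJ)/def2-SVP, gas phase; the two reaction energies told here are taken between the reactant and the product, each at its lowest located minimum, as the product side's energy less the reactant side's; each species counts as an ideal gas at 1 atm, 298.15 K. The electronic reaction energy of this step, -28.9 kcal/mol, becomes -27.4 kcal/mol in free energy: the correction amounts to +1.5 kcal/mol. This correction is made of +1.6 kcal/mol in zero-point energy and thermal enthalpy and -0.1 kcal/mol in the entropy term. Taking every class together, over 14,077 computed steps in which one molecule becomes another, none larger than 26 non-hydrogen atoms, the correction has a median of 0.0 kcal/mol, and four in five lie between -1.7 kcal/mol and +2.8 kcal/mol; for a step whose class is not counted, that gives: the electronic reaction energy as it stands, margin 2.8 kcal/mol. +2.8 kcal/mol is the median correction of 253 counted steps of this one class; four in five of them lie from +1.7 kcal/mol to +3.7 kcal/mol; this step lies under that range. To estimate the reaction energy in free energy of a further step of this class, add 2.8 kcal/mol to its electronic reaction energy and allow 1.1 kcal/mol, that range's farthest reach from its median; such a margin covers the correction alone and says nothing of how accurate either reaction energy is. On this step the coarser rule adds nothing: -28.9 kcal/mol against -27.4 kcal/mol computed, 1.5 kcal/mol apart, inside the coarser rule's margin of 2.8 kcal/mol. By the class's median, -28.9 kcal/mol plus 2.8 kcal/mol, the estimate for this step is -26.1 kcal/mol: a gap of 1.3 kcal/mol to the computed -27.4 kcal/mol, outside the class's margin of 1.1 kcal/mol; the nearer estimate is the class's.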